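Bonds to make and break in `CCC[C:8]#[N+:9][N-:4][CH:1]=[CH2:7]>>CCC[C:8]1=[N:9][N:4]=[CH:1][CH2:7]1`: C8-C7 forms, and every other change on the drawing is one of order between atoms already joined. The step drawn here, read from left to right, is a 1,5-electrocyclisation of an N-vinyl nitrile imine. Left side: an open chain in which C8 bears the propyl chain and is triple-bonded to N9, N9 is joined to N4, N4 to C1, and C1 is double-bonded to C7. N9 carries the formal plus charge and N4 the formal minus charge. C1 has one hydrogen, C7 is a terminal methylene carbon with two, and C8 has none. Right side: a neutral five-membered ring of C8, N9, N4, C1 and C7, with C7 as the ring methylene between C1 and C8. C8-N9 is drawn double there, where it was triple. N4-C1 rises to a double bond. C1-C7 drops to a single bond. Electronic energies in the gas phase are used throughout; one set of geometries, optimised at B3LYP-D3(BJ)/def2-SVP, serves both levels; each reaction energy is taken between the reactant and the product, each at its lowest located minimum. This step's reaction energy reads -42.6 kcal/mol at M06-2X/def2-TZVP and -47.9 kcal/mol at ωB97M-V/def2-TZVP; the shift is -5.3 kcal/mol. In this class, with 133 steps counted, the shift has a median of -5.8 kcal/mol, eight of ten from -6.5 kcal/mol to -5.1 kcal/mol; this step, one of those counted, lies inside that span. On a further step of the class, the class's rule gives that step's reaction energy at ωB97M-V/def2-TZVP as the one at M06-2X/def2-TZVP less 5.8 kcal/mol, give or take 0.7 kcal/mol, that span's farthest reach from its median; such a margin covers the move from one level to the other and says nothing of the error left at the second. On this step: -42.6 kcal/mol less 5.8 kcal/mol gives -48.4 kcal/mol, against -47.9 kcal/mol at ωB97M-V/def2-TZVP, 0.5 kcal/mol away, inside the margin.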